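Notes for later: a nitrile sulfide meets a terminal alkyne. Start with what sits on the reacting atoms, straight off the drawing: `Brc1ccc([C:7]#[N+:3][S-:1])cc1.CC(C)(C)[C:4]#[CH:6]>>CC(C)(C)[c:4]1[s:1][n:3][c:7](-c2ccc(Br)cc2)[cH:6]1`. In the first reactant, C7 carries a phenyl ring with bromine para to it, and C7 is triple-bonded to N3, which bears a formal plus charge. S1 is bonded to N3 alone and bears a formal minus charge. So the three-atom unit runs C7, N3, S1, with the aryl ring at one end and bare sulfur at the other. The second reactant has a triple bond between C4 and C6. C6 carries a hydrogen, and C4 carries the tert-butyl group.

Now the product side. Its ring as drawn has five atoms, three from the first reactant and two from the alkyne. Going round it, S1 is joined to N3 and C4, N3 to S1 and C7, C7 to N3 and C6, and C6 to C7 and C4.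

Which ends meet, then? C7-C6 forms, joining the carbon with the aryl ring to the alkyne carbon with the hydrogen. S1-C4 forms, joining sulfur to the alkyne carbon with the tert-butyl group. Both ends of the three-atom unit take a new bond in this step. In the drawn product the tert-butyl group therefore sits on the ring carbon next to sulfur, the aryl ring sits on the ring carbon next to nitrogen, and the one ring hydrogen stands on C6 between them. The formal charges of the first reactant are gone too: the product is drawn neutral at every atom.

How high is the barrier for this pairing of ends?

No structure was relaxed in a solvent: each number there rests on single points at the gas-phase geometries and is set against the gas phase; energies are electronic, at B3LYP-D3(BJ)/def2-SVP, the barrier counted from the complex of the two partners; 0.5 kcal/mol or less counts as about the same. In the calculation the step has a barrier of 14.1 kcal/mol in the gas phase. Acetonitrile raises the barrier by 1.1 kcal/mol in the conductor-like model and raises it by 1.2 kcal/mol in SMD. Toluene raises the barrier by 0.5 kcal/mol in the conductor-like model and raises it by 0.8 kcal/mol in SMD: the first counts as about the same as in the gas phase. Acetonitrile leaves the barrier 0.6 kcal/mol above where toluene leaves it, both in the conductor-like model. The charges are IAO charges. The labelled atoms are S1, N3 and C7 of the nitrile sulfide and C4 and C6 of the alkyne; at them C7-C6 and S1-C4 form, and C7-N3 and C6-C4 pass from triple bonds as drawn to bonds of the product ring. Signs aside, the labelled atoms bear about as much charge at the transition state as at the reactant end of the path. In every 100 steps computed alike whose labelled atoms bear about as much charge, signs aside, at the transition state, acetonitrile in the conductor-like model lowers the barrier in 46, raises it in 18 and leaves it about the same in 36: this step belongs to the 18 with the higher barrier; in SMD acetonitrile raises this step's barrier.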